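`C[C:2](=O)[O:3]/[CH:9]=[CH:5]\[CH:4]=[N:6]\c1cccc(Cl)c1>>C[C:2](=O)[N:6](c1cccc(Cl)c1)/[CH:4]=[CH:5]\[CH:9]=[O:3]`

`CCC/[N:6]=[CH:4]/[CH:5]=[CH:9]\[O:3][C:2](C)=O>>CCC[N:6](/[CH:4]=[CH:5]\[CH:9]=[O:3])[C:2](C)=O`

One class holds both reactions shown: taken from left to right as drawn, either one is a 1,5-shift of an acyl group from oxygen to nitrogen.

Single change between the two structures: the group on N6, a 3-chlorophenyl ring in the 3-chlorophenyl member, a propyl chain in the propyl member. Left-hand side of each reaction: an open chain running from N6 through C4, C5 and C9 to O3, with an imine at the N6 end and an enol acetate at the O3 end, the acetyl group hanging on O3 through its carbonyl carbon C2. Right-hand side: the same chain, now with an amide at N6, which holds the acetyl group, and an aldehyde at C9. Bonds, one list for both members: N6-C2 forms and O3-C2 breaks. Along the chain, N6-C4 drops to a single bond, C4-C5 rises to a double bond, C5-C9 drops to a single bond and C9-O3 rises to a double bond. Where the changed group sits: directly on N6 on both sides, so on an atom whose bonds change. Note to self: on the right-hand side it shares N6 with C2 and C4. The propyl chain is bonded to N6 through its terminal carbon. The ring is bonded to N6 through one ring carbon, and its chlorine stands meta to that carbon.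

One definition serves both members: right-hand side less left-hand side, taken between the reactant and the product, each at its lowest located minimum; what is compared throughout is the reaction energy at B3LYP-D3(BJ)/def2-SVP in the gas phase; a difference of 1.0 kcal/mol or less is too close to call; above that, the lower reaction energy is the more negative or less positive one; the four numbers rest on the structures optimised at B3LYP-D3(BJ)/def2-SVP, on which the harmonic frequencies are computed at the same level; each free energy is that of ideal gases at 1 atm and 298.15 K.

For the reaction energy in electronic energy the calculation returns -1.5 kcal/mol for the 3-chlorophenyl member and -9.0 kcal/mol for the propyl member; the propyl member's reaction energy is the lower of the two, by 7.5 kcal/mol.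

In free energy the 3-chlorophenyl member shows a reaction energy of -0.5 kcal/mol, the propyl member one of -6.1 kcal/mol, so that the propyl member lies 5.6 kcal/mol lower.

Run the propyl member's reaction forwards and the 3-chlorophenyl member's backwards, on paper: the energy of that exchange is the propyl member's reaction energy less the 3-chlorophenyl member's.

Between electronic energy and free energy the shifts in reaction energy are +1.0 kcal/mol for the 3-chlorophenyl member, +2.9 kcal/mol for the propyl member; that takes the difference from -7.5 kcal/mol to -5.6 kcal/mol: a change of 1.9 kcal/mol.

In this class, where 168 pairs of 147 reactions are counted, one reaction energy shifts by 1.5 kcal/mol and a pair's difference by 0.6 kcal/mol (median sizes); in eight pairs out of ten the difference changes by 1.1 kcal/mol at most; 107 pairs can be ranked in electronic energy, and in free energy the ranking is unchanged in 98, reversed in none and lost, as too close, in 9; this pair was itself counted.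

On a further pair from this class, take the difference as it stands in electronic energy and use that value in free energy: eight pairs out of ten stay within 1.1 kcal/mol; the lower member stays the lower in 98 of 107 pairs that can be ranked; for a single reaction energy the median shift is 1.5 kcal/mol, two times the difference's 0.6 kcal/mol or more; the accuracy of the harmonic treatment is not what these counts test.

This pair's own difference changes by 1.9 kcal/mol between the two settings, outside the rule's 1.1 kcal/mol; the ranking is the same both times: the propyl member lies lower in electronic energy and in free energy.

How often such an estimate holds was counted on some computed cases of the class; for further cases it may hold less often.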